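`F[C:3]1=[C:9](C2OCCO2)[O:6][C:4](=[O:8])[C:1]1=[O:5]>>[O+:8]#[C-:4].F[C:3]([C:9](C1OCCO1)=[O:6])=[C:1]=[O:5]`

`Fc1ccc([C:9]2=[C:3](F)[C:1](=[O:5])[C:4](=[O:8])[O:6]2)cc1>>[O+:8]#[C-:4].Fc1ccc([C:9](=[O:6])[C:3](F)=[C:1]=[O:5])cc1`

As drawn, from left to right, either reaction is a loss of carbon monoxide from a furan-2,3-dione to an alpha-oxoketene.

The single change between the two structures is the group on C9: a 1,3-dioxolan-2-yl group in the 1,3-dioxolan-2-yl member and a 4-fluorophenyl group in the 4-fluorophenyl member. The 1,3-dioxolan-2-yl group is a saturated five-membered ring with two oxygen atoms, attached through the carbon that stands between them. The 4-fluorophenyl group is a benzene ring with fluorine opposite its point of attachment.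

The rest of each reactant is the same five-membered ring of four carbons and one oxygen. Going round it, O6 is bonded to C4, the carbonyl carbon that bears O8. C4 is bonded to C1, the carbonyl carbon that bears O5. C1 is bonded to C3, which carries a fluorine, a double bond joins C3 to C9, and C9 is bonded to O6.

In both members two bonds break, O6-C4 and C4-C1, and no new bond forms. O6-C9 rises to a double bond, C3-C9 drops to a single bond, C1-C3 rises to a double bond, and C4-O8 rises to a triple bond. The varied group sits on neither end of a breaking bond: its carbon neighbour C9 is bonded to O6, the atom that loses C4.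

One product of both reactions is carbon monoxide, made of C4 and O8. The other is an alpha-oxoketene, with the ketene unit running through C3, C1 and O5 and the varied group on the ketone carbon C9.

Each structure is the one optimised at B3LYP-D3(BJ)/def2-SVP, whatever the level of its energy; all barriers here are electronic energies in the gas phase; the two barriers have the same kind of zero: the reactant at its lowest located minimum; gaps of 1.0 kcal/mol or less are left uncalled. The 1,3-dioxolan-2-yl member comes to a barrier of 30.6 kcal/mol at B3LYP-D3(BJ)/def2-SVP, the 4-fluorophenyl member to one of 35.9 kcal/mol; the gap is 5.3 kcal/mol, and the lower barrier is the 1,3-dioxolan-2-yl member's. At B3LYP-D3(BJ)/def2-TZVP one finds a barrier of 27.2 kcal/mol for the 1,3-dioxolan-2-yl member and of 32.1 kcal/mol for the 4-fluorophenyl member; between the two lies a gap of 4.9 kcal/mol, the 1,3-dioxolan-2-yl member being the lower. The barriers move by -3.4 kcal/mol for the 1,3-dioxolan-2-yl member and by -3.8 kcal/mol for the 4-fluorophenyl member between B3LYP-D3(BJ)/def2-SVP and B3LYP-D3(BJ)/def2-TZVP; the gap, the 4-fluorophenyl member's barrier less the 1,3-dioxolan-2-yl member's, goes from +5.3 kcal/mol to +4.9 kcal/mol: a move of 0.4 kcal/mol. For the 391 pairs counted in this class, which 284 reactions make up, a single barrier moves by a median of 3.5 kcal/mol, the gap of a pair by a median of 0.2 kcal/mol, signs left aside; eight of ten gaps stay within 0.7 kcal/mol; of the 226 pairs with a called gap at B3LYP-D3(BJ)/def2-SVP the order is the same at B3LYP-D3(BJ)/def2-TZVP for 209, the other way round for none and too close to call for 17; this pair is among those counted. Turning to a further pair of the class, take the gap at B3LYP-D3(BJ)/def2-SVP as the estimate of the gap at B3LYP-D3(BJ)/def2-TZVP, usually to within 0.7 kcal/mol; against a gap's 0.2 kcal/mol, a barrier's own median move is 3.5 kcal/mol: twice as much or more; the 0.7 kcal/mol comes from the spread of the gaps' moves and says nothing of the error of either level. For this pair the gap's move is 0.4 kcal/mol: within the 0.7 kcal/mol that covers eight cases of ten; the pair's order holds: the 1,3-dioxolan-2-yl member has the lower barrier at B3LYP-D3(BJ)/def2-SVP and at B3LYP-D3(BJ)/def2-TZVP.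

How often such an estimate holds was counted on some computed cases of the class; for further cases it may hold less often.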